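`C/[N+:2]([CH2-:8])=[CH:7]/[C:3](C)=O.C[Se][CH:5]=[CH2:6]`

You asked: what happens to the barrier of this ring closure when the acetyl group on C7 is replaced by a vinyl group?

Let us begin with the drawings. In `[CH2-:8]/[N+:2](C)=[CH:7]\[C:3](C)=O` the carbon C7 carries an acetyl group, and in `C=C/[CH:7]=[N+:2](\[CH2-:8])C` it carries a vinyl group. C7 and the methylene end C8 are both joined to N2. The partner in each case is `[CH2:6]=[CH:5][Se]C`, with selenium on C5. Two bonds form, C7-C5 and C8-C6, and the new ring holds five atoms. That puts the varied group directly on an atom that gains a bond.

From these structures alone, what might one guess? The forecaster reasoned that the selenium on C5 would make the double bond electron-rich. It reasoned that an acetyl group on C7 would draw charge toward its oxygen and lower the empty orbital of the dipole, which would narrow the gap to the filled orbital of the selenide. A vinyl group was thought to lower that orbital less and to raise the filled one, and that pairing should stay mismatched. The forecaster expected the acetyl member to have the lower barrier, and it guessed a size for the gap.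

Energies are given in electronic energy at ωB97M-V/def2-TZVP//B3LYP-D3(BJ)/def2-SVP in the gas phase, unless something else is named, and a barrier is counted from the separated molecules. Each member's transition state is the exo one; the endo paths are not compared here. On the order of the two members: the blind forecast that the acetyl member would have the lower barrier does not hold: the barrier in electronic energy above the separated molecules at ωB97M-V/def2-TZVP//B3LYP-D3(BJ)/def2-SVP in the gas phase for the vinyl member, 3.0 kcal/mol, is lower than that for the acetyl member, 5.4 kcal/mol. The blind forecast of 2.5 kcal/mol for the gap by which the acetyl member would lie below the other, both barriers taken in electronic energy above the separated molecules at ωB97M-V/def2-TZVP//B3LYP-D3(BJ)/def2-SVP in the gas phase, came out 4.9 kcal/mol too large. Going from the acetyl member to the vinyl member, the barrier in electronic energy above the separated molecules at ωB97M-V/def2-TZVP//B3LYP-D3(BJ)/def2-SVP in the gas phase of the vinyl member lies 2.4 kcal/mol below that of the acetyl member. A second energy belongs beside it: the barrier in electronic energy above the separated molecules at B3LYP-D3(BJ)/def2-SVP in the gas phase for the acetyl member, -1.2 kcal/mol, and that for the vinyl member, -1.5 kcal/mol, are about the same.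

Now to the transition states, bond by bond. By bond order is meant the Wiberg bond order in the IAO basis, by charge the IAO charge, at B3LYP-D3(BJ)/def2-SVP. The group stands on C7, and C5 is its new neighbour. Take the bond between them, along with the carbon at its side: the two members are about the same in the share of its change in bond order that C7-C5 has made and the charge on C6, all at the transition state. Then comes the new bond at the methylene end, where the share of its change in bond order that C8-C6 has made at the transition state of the vinyl member, 34%, is smaller than that at the transition state of the acetyl member, 44%. Set the two new bonds of one member side by side: C8-C6 is further along than C7-C5 at the transition state of the acetyl member, and at the transition state of the vinyl member, C7-C5 is less advanced than C8-C6. As for the place on the path, the transition state is early in both members. The step ends at the closed ring, and there the reaction energy in electronic energy between the separate, relaxed molecules of the two sides at ωB97M-V/def2-TZVP//B3LYP-D3(BJ)/def2-SVP in the gas phase for the acetyl member, -56.4 kcal/mol, is higher than that for the vinyl member, -66.1 kcal/mol.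

Now the reacting carbons, one at a time. Begin with the carbon that carries the group: the charge on C7 at the transition state of the vinyl member, -0.13 e, is more positive than that at the transition state of the acetyl member, -0.22 e. Its new partner comes next: the charge on C5 at the transition state of the acetyl member, -0.30 e, is more positive than that at the transition state of the vinyl member, -0.34 e. At the methylene end, the charge on C8 at the transition state of the acetyl member, -0.18 e, is more positive than that at the transition state of the vinyl member, -0.26 e.

Does the charge on C8 at the transition state go along with the barrier here?

In this pair the lower barrier in electronic energy above the separated molecules at ωB97M-V/def2-TZVP//B3LYP-D3(BJ)/def2-SVP in the gas phase goes with the more negative charge on C8 at the transition state.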